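How close must the trifluoromethyl radical come to the substrate at the transition state, and what does that approach cost? Here is the step as drawn: `c1(OC)cc(cc(n1)OC)[C:8](c1c2c([nH]c1)cc(OC)cc2)=[CH2:4].F[C:3](F)F>>[nH]1c2c(c([C:8]([CH2:4][C:3](F)(F)F)c3cc(OC)nc(c3)OC)c1)ccc(OC)c2`. As drawn, the step is an addition of a carbon radical at the methylene end of a vinyl arene.

Read the left side with me. C8 carries two rings, a methoxy-bearing indole and a dimethoxypyridine, and a double bond joins it to C4, the methylene carbon with its two hydrogens. C3 is the radical carbon, and it carries three fluorines. Which bonds change? One bond forms, C4-C3, and C4-C8 becomes a single bond. Nothing has to break. In the product, C8 is bonded to C4 and to the two rings, and it carries the unpaired electron.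

That leaves you two questions about the geometry. How far apart are C4 and C3 at the saddle point? And has C4-C8 stretched there? The optimised structure shows C4-C3 of length 2.63 Å at the saddle and C4-C8 at 1.34 Å in the transition state. What do the two sides of the step give for C4-C8? You find C4-C8 at 1.33 Å in the path's first minimum and C4-C8 at 1.50 Å at the product end. The product also shows C4-C3 at 1.52 Å at the end of the path.

Now, what does the approach cost? For the energies, gas-phase electronic energy is meant, measured from the complex of the two partners. A neural network potential named OrbMol v2 produced both energies and geometries. This step has a 1.7 kcal/mol barrier. And where does it finish? The calculation puts it at a -45.6 kcal/mol reaction energy, between the minima at either end. One conformer and arrangement of the partners was followed, and a lower one is not ruled out. The potential was trained to match ωB97M-V/def2-TZVPD.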